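How high is the barrier of this step, and how far does that number depend on the calculation behind it?

The bonds to make and break can be read off the drawing, `C[CH:7]=[O:9].C=[CH:8][C:1](N)=O>>C=[CH:8][C@@H:7](C)[O:9][C:1](N)=O`: C7-C8 and O9-C1 are made, and C1-C8 is broken. In this step, as in every member of its class, a carbon-carbon bond forms, a carbon-oxygen bond forms, a carbon-carbon bond breaks and a carbon-oxygen double bond becomes a single bond; the members are steps that start from two molecules, all from a public data set and recomputed here. Membership goes by the changing bonds and by which of them share an atom, not by what else the molecules bear; the largest member has 10 non-hydrogen atoms.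

Now take the two molecules in turn. One partner is acetaldehyde, `C[CH:7]=[O:9]`: C7 carries a methyl group and a hydrogen and is double-bonded to O9. The other is acrylamide, `C=[CH:8][C:1](N)=O`: C8 is the inner carbon of a vinyl group, bears one hydrogen and a methylene end, and is bonded to the carbonyl carbon C1, which also carries an amino group and a doubly bonded oxygen of its own. C7-O9 drops to a single bond. At the saddle point C7, C8, C1 and O9 form a ring of four atoms. The product, `C=[CH:8][C@@H:7](C)[O:9][C:1](N)=O`, is a carbamate. Its new bonds give C7 four different substituents, the vinyl group through C8, the methyl group, a hydrogen and O9, with the configuration shown in the structure; C1 now bears O9 in place of C8, beside the amino group and its doubly bonded oxygen.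

Both barriers are electronic energies in the gas phase, counted from the separated molecules, on geometries from B3LYP-D3(BJ)/def2-SVP. Between B3LYP-D3(BJ)/def2-SVP and ωB97M-V/def2-TZVP this step's barrier moves by +4.2 kcal/mol: from 70.2 kcal/mol to 74.4 kcal/mol. Eight of ten of the 73 steps of its class computed alike show a move between +2.1 kcal/mol and +5.8 kcal/mol, with a median of +3.8 kcal/mol: this step lies inside that span. Take the barrier at B3LYP-D3(BJ)/def2-SVP of a next step computed alike and add the median of its class; the barrier at ωB97M-V/def2-TZVP should lie within 2.0 kcal/mol of that: in the class itself that held for eight of ten or more of the steps. On this step itself the barrier at B3LYP-D3(BJ)/def2-SVP lies 4.2 kcal/mol from the one at ωB97M-V/def2-TZVP; the median added brings it to 74.0 kcal/mol, 0.4 kcal/mol away: within the allowance. This step is one of the 73 steps counted.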